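In the acetamide `C[C:2](=[O:3])[NH:7][CH:5]([CH3:10])[OH:9]`, the carbonyl carbon C2 carries a methyl group and the oxygen O3, and C5 carries the methyl carbon C10, a hydroxyl group made up of O9 and H9, and one hydrogen, while the nitrogen N7, which holds one hydrogen of its own, links C2 to C5. With its labels, the step is drawn as `C[C:2](=[O:3])[NH:7][CH:5]([OH:9])[CH3:10]>>C[C:2]([OH:3])([NH:7][CH:5]=[O:9])[CH3:10]`. A carbon-carbon bond forms, a hydrogen-oxygen bond forms, a carbon-carbon bond breaks, a hydrogen-oxygen bond breaks, a carbon-oxygen single bond becomes a double bond and a carbon-oxygen double bond becomes a single bond: this step and the other members of its class, steps that start from one molecule, taken from two public data sets and computed anew, share this pattern of bonds. Membership goes by the changing bonds and by which of them share an atom, not by what else the molecule bears; the largest member has 10 non-hydrogen atoms. The bond C5-C10 breaks and the bond C10-C2 forms, which carries the methyl carbon C10 from C5 over to C2. The bond O9-H9 breaks and the bond O3-H9 forms, which carries H9 from O9 over to O3. C5-O9 rises to a double bond, and C2-O3 drops to a single bond. The product, `C[C:2]([CH3:10])([OH:3])[NH:7][CH:5]=[O:9]`, is a formamide: C5 now bears the double-bonded O9, and C2 now bears a second methyl group and a new hydroxyl group made up of O3 and the former H9. The geometries come from B3LYP-D3(BJ)/def2-SVP; the barriers, electronic energies in the gas phase, count from the minimum at the reactant end of the path. Between B3LYP/def2-SVP and B3LYP-D3(BJ)/def2-SVP this step's barrier moves by -1.2 kcal/mol: from 85.5 kcal/mol to 84.3 kcal/mol. Among the 178 steps of its class computed alike the median move is -0.9 kcal/mol; between -1.9 kcal/mol and 0.0 kcal/mol lie eight of ten: this step lies inside that span. A median move of -0.9 kcal/mol is less than the scatter around it: the allowance counts for more than the median; the barrier at B3LYP-D3(BJ)/def2-SVP of a next step computed alike is estimated by its barrier at B3LYP/def2-SVP with the class's median added, give or take 1.0 kcal/mol: in the class itself that held for eight of ten or more of the steps. With nothing added this step's barriers at B3LYP/def2-SVP and at B3LYP-D3(BJ)/def2-SVP lie 1.2 kcal/mol apart; with the median added the sum reads 84.6 kcal/mol and misses by 0.3 kcal/mol: within the allowance. This step is itself among the 178 steps counted.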